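What does it cost to close this one ring?

The step as drawn is `FC(F)(c1cc(C(N(c2ccc(c([c:8]2)OCc2cc(ccc2OC)OC)S(N)(=O)=O)C[CH:4]=[CH2:2])=O)cc(c1)C(F)(F)F)F>>c1c(C(N2C[CH:4][CH2:2][c:8]3c(c(S(=O)(N)=O)ccc23)OCc2cc(ccc2OC)OC)=O)cc(cc1C(F)(F)F)C(F)(F)F`. The drawing shows an attack of an aryl radical on an allyl group that makes a six-membered ring.

Which bonds change? One new bond forms, C2-C8. The double bond C2-C4 turns into a single bond. In the reactant the unpaired electron is drawn on C8, a carbon of the aromatic ring; in the product it is drawn on C4. The new ring runs from C8 through C2 and C4, then a methylene carbon and the nitrogen, back to the aromatic ring.

What stands around the reacting atoms? C8 lies between the ring carbon bearing the nitrogen and the ring carbon bearing the ether oxygen, whose benzyl group carries two methoxy groups. The sulfonamide group sits on the next ring carbon beyond that ether. The nitrogen carries the allyl group and an amide carbonyl, joined to a phenyl ring with two trifluoromethyl groups. C2 is a bare methylene end, and C4 bears one hydrogen and the methylene carbon on nitrogen.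

How far apart are the two carbons at the transition state, and how much of the double bond remains there? The double bond appears as C2-C4 at 1.32 Å at the start of the path. The forming bond appears as C2-C8 at 2.32 Å at the transition state, next to C2-C4 at 1.35 Å at the saddle point. The closed ring has a C2-C8 distance of 1.51 Å at the path's product end, and C2-C4 at 1.49 Å in the path's last minimum.

Now the energy. For what comes next, barriers start from the minimum at the start of the path, in gas-phase electronic energy. The source of both energies and geometries is OrbMol v2, which is a neural network potential. The ring closure has a barrier of 4.6 kcal/mol. One initial conformer underlies the barrier.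

Where does the step finish? The calculation gives a -36.9 kcal/mol reaction energy between the minima at either end. The potential approximates ωB97M-V with def2-TZVPD.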